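A: Look at the reactant as drawn, `[H]/N=[C:6](/[O:8][CH:7]=C)[NH2:3]`. C6 carries three heteroatoms: an imino nitrogen, the amino nitrogen N3 and the oxygen O8. O8 is bonded on its other side to C7, a vinyl carbon with a terminal methylene group next to it.

B: And the products?

A: They are `N=[C:6]=[O:8]` and `C=[CH:7][NH2:3]`. In the enamine N3 is bonded to C7. In the other fragment O8 remains on C6, and the imino nitrogen remains there too.

B: Which bonds change, then?

A: N3-C7 forms. C7-O8 breaks, and C6-N3 breaks. C6-O8 rises to a double bond. The reacting atoms C6, N3, C7 and O8 make a ring of four atoms at the transition state.

B: What would one expect from the structures alone?

A: A forecaster who saw only the structures expected a four-membered ring to give poor orbital overlap and thus a costly climb. The forecaster reasoned that the lone pair on N3 could act as an internal nucleophile on C7, which should ease the cost. It reasoned that the cumulated arrangement growing at C6 should help as well.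

B: And the two breaking bonds?

A: The forecaster thought that oxygen is a poor leaving partner from an unsaturated carbon, so C7-O8 should be stretched only in part. The forecaster argued that C6-N3 would be weakened as C6 turns toward a linear arrangement, so it expected that bond to be the further along of the two.

B: What are the distances at the saddle point?

A: The calculation gives 1.78 Å for N3-C7 and 1.76 Å for C7-O8 and 1.50 Å for C6-N3 at the transition state.

B: How do the two breaking bonds compare with what was said beforehand?

A: On the ether bond: the forecast of 1.80 Å for C7-O8 is 0.04 Å longer than the calculated value and counts as a hit. On the bond to the amino nitrogen: the forecast of 1.95 Å for C6-N3 is 0.45 Å longer than the calculated value.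

B: Distances are one thing. How far has each bond changed?

A: A word on the scale is needed: the charges are IAO charges and the bond orders are of Wiberg's kind, in the IAO basis, at B3LYP-D3(BJ)/def2-SVP on the data set's geometries. On the forming bond and the ether bond: N3-C7 has made 50% of its change in bond order at the transition state, and C7-O8 has made 47% of its change in bond order. On the third bond: C6-N3 has made 25% of its change in bond order.

B: And the bond orders of the two breaking bonds side by side?

A: The bond order of C6-N3 at the transition state, 0.86, is larger than that of C7-O8, 0.52. The calculation also gives C6-O8 with a bond order of 1.24 at the transition state.

B: Which of the two breaking bonds is further along?

A: On these two bonds: the blind forecast that C6-N3 would be further along than C7-O8 at the transition state has the numbers leaning against it: they put C7-O8 ahead, though not by enough on every measure for a firm call.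

B: Where does the saddle point stand between the two sides?

A: On the average, the three forming and breaking bonds have made 41% of their change in bond order on average at the transition state, and the saddle point is central. The calculation also gives a synchronicity of 0.81 at the transition state.

B: Does charge build up in the ring?

A: The calculation finds C6 with a charge of 0.42 e at the transition state and O8 with a charge of -0.42 e. Beside them stand N3 with a charge of -0.37 e and C7 with a charge of 0.10 e.

B: Now the energies. What is the convention?

A: For everything that comes now, energies are given in electronic energy at B3LYP-D3/TZVP in the gas phase, unless something else is named, and a barrier is counted from the reactant as the data set optimised it on its own. The saddle point and the energies, at B3LYP-D3/TZVP, come from the RGD1 data set, which assigned the saddle point to this reaction with a trained classifier and reports no path followed from it at a DFT level; ours, on the data set's geometries, are the bond orders and charges, at B3LYP-D3(BJ)/def2-SVP.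

B: How high is the barrier?

A: The calculation gives a 64.1 kcal/mol barrier in electronic energy at B3LYP-D3/TZVP in the gas phase (above the reactant as the data set optimised it on its own). On that number: the blind forecast of 45.0 kcal/mol for the barrier in electronic energy at B3LYP-D3/TZVP in the gas phase (above the reactant as the data set optimised it on its own) lies 19.1 kcal/mol under the calculated value.

B: How do the two sides compare?

A: The calculation gives a reaction energy of -3.6 kcal/mol in electronic energy at B3LYP-D3/TZVP in the gas phase (between the molecules of the two sides, each as the data set optimised it on its own).

B: And the way back?

A: For the back reaction the calculation gives a 67.7 kcal/mol reverse barrier in electronic energy at B3LYP-D3/TZVP in the gas phase (above the separate products, each as the data set optimised it on its own).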